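Notes to self, azide plus alkene, walked through from the reactant end. Start with the two partners side by side and every bond still as drawn: `C[N:6]=[N+:2]=[N-:7]` is methyl azide and `CC[C:3](C)=[CH2:5]` is the alkene. In the azide, N6 carries the methyl group, N2 is the central nitrogen with the formal positive charge, and N7 is the terminal nitrogen with the formal negative charge. In the alkene, C3 carries a methyl and an ethyl group, and C5 is the methylene end.

The product is `CC[C@:3]1(C)[N:6](C)[N:2]=[N:7][CH2:5]1`. Reading it against the reactants: N6-C3 forms and N7-C5 forms, so the substituted nitrogen ends up on the substituted carbon and the terminal nitrogen on the methylene end. C3-C5 drops to a single bond, and N6-N2 drops to a single bond. The drawn product is a five-membered ring, holding three nitrogens and two carbons, with a double bond left between N2 and N7. At the transition state the reacting atoms form a ring of five atoms. C3 becomes a stereocentre, with four different neighbours.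

Questions to carry along the path. How high is the barrier? Where on the path does the transition state lie? How does each new bond stand at the points I look at? Does the path have an intermediate?

Conventions, so I do not mix things up later: charges are IAO charges and bond orders are Wiberg bond orders in the IAO basis. Also, energies are given in electronic energy at B3LYP-D3(BJ)/def2-SVP in the gas phase, unless something else is named, and a barrier is counted from the complex of the two partners.

On the shape of the path, the path has a single stage.

Now the reactant end of the stretch. The things to look at are the two gaps that have to close, nitrogen to carbon on each side. 2% into the stretch of the path in which the bonds change, the electronic energy at B3LYP-D3(BJ)/def2-SVP in the gas phase stands at 11.0 kcal/mol above the complex of the two partners; N6-C3 is 2.54 Å long (bond order 0.05), N7-C5 is 2.60 Å long (0.05).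

Next thing to find is the top. In the calculation, the transition state comes at 43% of the stretch of the path in which the bonds change, and judged by how far the bond changes have come, the transition state is early. The structure there is worth writing down in full, again with both gaps: 43% into the stretch of the path in which the bonds change, the electronic energy at B3LYP-D3(BJ)/def2-SVP in the gas phase stands at 19.8 kcal/mol above the complex of the two partners; N6-C3 is 2.20 Å long (bond order 0.29), N7-C5 is 2.13 Å long (0.38).

For the height itself, the geometry level has a barrier in electronic energy above the complex of the two partners at B3LYP-D3(BJ)/def2-SVP in the gas phase that comes to 19.8 kcal/mol. The single point on the same geometry has a barrier in electronic energy above the complex of the two partners at ωB97M-V/def2-TZVP//B3LYP-D3(BJ)/def2-SVP in the gas phase that comes to 25.0 kcal/mol.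

How far along the stretch does each new bond reach its midpoint? For the bond at the substituted carbon, N6-C3 is half changed at 59% of the stretch of the path in which the bonds change. For the bond at the methylene end, N7-C5 is half changed at 51% of that stretch.

Last, the product end. Look at the same two distances, now as ring bonds, and at where the energy stands relative to the starting complex. 97% into the stretch of the path in which the bonds change, the electronic energy at B3LYP-D3(BJ)/def2-SVP in the gas phase stands at 11.8 kcal/mol below the complex of the two partners; N6-C3 is 1.65 Å long (bond order 0.85), N7-C5 is 1.53 Å long (0.97).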